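What sits on the reacting atoms? The reaction as drawn answers that: `Clc1ccc([C:7]#[N+:8][S-:6])cc1.CO[CH:2]=[CH2:5]>>CO[C@H:2]1[C:7](c2ccc(Cl)cc2)=[N:8][S:6][CH2:5]1`. C7 carries a chlorophenyl ring and is joined to N8, which carries S6 with its formal negative charge. On the alkene, C2 bears the methoxy group and C5 is a methylene end. As drawn, from left to right, this step is a 1,3-dipolar cycloaddition of a nitrile sulfide to an alkene. Which bonds have to change? The new bonds are C7-C2 and S6-C5, and C2-C5 drops to a single bond. The product is a five-membered ring with a carbon-nitrogen double bond.

What could be said of the barrier from the drawing alone? The forecaster reasoned that the chloroaryl group would lower the dipole's accepting orbital a little. It reasoned that the methoxy group would raise the alkene's donating orbital. The forecaster concluded that the two orbitals would be well matched. The cost should lie mainly in the loss of the alkene pi bond and the bending of the linear dipole.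

Before any barrier means something, two things have to be known: which energy, and counted from which zero. Energies are given in electronic energy at ωB97M-V/def2-TZVP//B3LYP-D3(BJ)/def2-SVP in the gas phase, unless something else is named, and a barrier is counted from the separated molecules. The saddle point then stands at a barrier in electronic energy above the separated molecules at ωB97M-V/def2-TZVP//B3LYP-D3(BJ)/def2-SVP in the gas phase that comes to 12.8 kcal/mol. The blind forecast of 11.0 kcal/mol for the barrier in electronic energy above the separated molecules at ωB97M-V/def2-TZVP//B3LYP-D3(BJ)/def2-SVP in the gas phase came out 1.8 kcal/mol too low, which counts as a hit.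

Is bare electronic energy enough? Adding the zero-point term gives a barrier in electronic energy with zero-point energy above the separated molecules at ωB97M-V/def2-TZVP//B3LYP-D3(BJ)/def2-SVP in the gas phase that comes to 13.5 kcal/mol. Enthalpy brings a barrier in enthalpy above the separated molecules at ωB97M-V/def2-TZVP//B3LYP-D3(BJ)/def2-SVP in the gas phase that comes to 13.1 kcal/mol. The free energy of activation is the free-energy difference between the saddle point and its starting point, the quantity that enters the rate of the step. Here the step faces a barrier in free energy (harmonic, 1 atm) above the separated molecules at ωB97M-V/def2-TZVP//B3LYP-D3(BJ)/def2-SVP in the gas phase that comes to 25.9 kcal/mol. What of the low modes? Their treatment gives a barrier in free energy (low modes after Grimme, 1 atm) above the separated molecules at ωB97M-V/def2-TZVP//B3LYP-D3(BJ)/def2-SVP in the gas phase that comes to 26.4 kcal/mol. And the standard state? The harmonic treatment then gives a barrier in free energy (harmonic, 1 M) above the separated molecules at ωB97M-V/def2-TZVP//B3LYP-D3(BJ)/def2-SVP in the gas phase that comes to 24.0 kcal/mol. The other treatment of the low modes gives a barrier in free energy (low modes after Grimme, 1 M) above the separated molecules at ωB97M-V/def2-TZVP//B3LYP-D3(BJ)/def2-SVP in the gas phase that comes to 24.5 kcal/mol.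

One question remains open: is the separated pair the right zero? A second count gives a barrier in electronic energy above the complex of the two partners at ωB97M-V/def2-TZVP//B3LYP-D3(BJ)/def2-SVP in the gas phase that comes to 19.3 kcal/mol. Its free-energy counterpart is a barrier in free energy (harmonic, 1 atm) above the complex of the two partners at ωB97M-V/def2-TZVP//B3LYP-D3(BJ)/def2-SVP in the gas phase that comes to 21.8 kcal/mol.

Where does the step lead? The forecaster reasoned that two new bonds would be made from one alkene pi bond and the weak pi system of a fragile dipole. It expected the closed ring to lie far below the starting molecules, with its carbon-nitrogen double bond conjugated to the aryl ring.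

The path ends with a -41.8 kcal/mol reaction energy in electronic energy between the minima at the two ends of the path at ωB97M-V/def2-TZVP//B3LYP-D3(BJ)/def2-SVP in the gas phase. The geometry level has a -31.6 kcal/mol reaction energy in electronic energy between the minima at the two ends of the path at B3LYP-D3(BJ)/def2-SVP in the gas phase. The calculation also yields a -48.2 kcal/mol reaction energy in electronic energy between the separate, relaxed molecules of the two sides at ωB97M-V/def2-TZVP//B3LYP-D3(BJ)/def2-SVP in the gas phase. The blind forecast of -52.0 kcal/mol for the reaction energy in electronic energy between the separate, relaxed molecules of the two sides at ωB97M-V/def2-TZVP//B3LYP-D3(BJ)/def2-SVP in the gas phase came out 3.8 kcal/mol too low.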